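Two bonds have to be made in `O=[N+]([O-])/[CH:9]=[CH:5]/[CH:8]=[CH2:1].FC[CH:2]=[O:7]>>O=[N+]([O-])[C@H:9]1[CH:5]=[CH:8][CH2:1][O:7][C@H:2]1CF`: C9-C2 and C1-O7. No bond is drawn as breaking completely; the remaining changes are changes of order. C9-C5, C8-C1 and C2-O7 each drop to a single bond, and C5-C8 rises to a double bond. C1, the methylene end of the chain, takes the oxygen O7, and C2, the aldehyde carbon, takes C9, which carries the nitro group. The fluoromethyl group stays on C2, and the drawn product has a six-membered ring made of C9, C5, C8, C1, O7 and C2.

The step drawn here, read from left to right, is a hetero-Diels-Alder reaction of a diene with a heterodienophile.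

The transition state is endo, and its reacting atoms form a ring of six atoms. How high does that saddle point lie? A sceptic has to ask what the word barrier means before accepting any figure for it. Which kind of energy is meant? Counted from which zero? From which method, and in which medium?

Those terms come first. Energies are given in electronic energy at ωB97M-V/def2-TZVP//B3LYP-D3(BJ)/def2-SVP in the gas phase and a barrier is counted from the separated molecules, unless something else is named. On those terms, the step has a 23.0 kcal/mol barrier in electronic energy above the separated molecules at ωB97M-V/def2-TZVP//B3LYP-D3(BJ)/def2-SVP in the gas phase.

Is that figure tied to one method? The test is to leave the structures alone and change only the method that assigns them an energy. Keeping the structures of the saddle point and of the minima on both sides as B3LYP-D3(BJ)/def2-SVP gave them, the barrier in electronic energy above the separated molecules in the gas phase is 16.3 kcal/mol at B3LYP-D3(BJ)/def2-SVP, 22.1 kcal/mol at B3LYP-D3(BJ)/def2-TZVP, 21.0 kcal/mol at M06-2X/6-311+G(d,p), 19.3 kcal/mol at PBE0-D3(BJ)/def2-TZVP and 23.0 kcal/mol at ωB97M-V/def2-TZVP.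

How far does each of these stand from the method that produced the geometries? For the first comparison, from B3LYP-D3(BJ)/def2-SVP to B3LYP-D3(BJ)/def2-TZVP//B3LYP-D3(BJ)/def2-SVP the barrier, counted from the separated molecules, rises by 5.8 kcal/mol; both barriers are in electronic energy in the gas phase. For the second, from B3LYP-D3(BJ)/def2-SVP to M06-2X/6-311+G(d,p)//B3LYP-D3(BJ)/def2-SVP the barrier, counted from the separated molecules, rises by 4.7 kcal/mol; both barriers are in electronic energy in the gas phase. For the third, from B3LYP-D3(BJ)/def2-SVP to PBE0-D3(BJ)/def2-TZVP//B3LYP-D3(BJ)/def2-SVP the barrier, counted from the separated molecules, rises by 3.0 kcal/mol; both barriers are in electronic energy in the gas phase.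

The gas phase is a choice as well. What happens to the figure once a continuum surrounds the molecules? One solvent, treated in two ways, gives this answer: going from the gas phase to a conductor-like polarizable continuum model of acetonitrile at B3LYP-D3(BJ)/def2-SVP, in electronic energy, raises the barrier, counted from the separated molecules, by 1.7 kcal/mol, and going from the gas phase to the SMD (solvation model based on density) continuum model of acetonitrile at B3LYP-D3(BJ)/def2-SVP, in electronic energy, raises the barrier, counted from the separated molecules, by 1.1 kcal/mol. A second solvent receives the same two treatments. With the first of them, going from the gas phase to a conductor-like polarizable continuum model of toluene at B3LYP-D3(BJ)/def2-SVP, in electronic energy, moves the barrier, counted from the separated molecules, by 0.9 kcal/mol: the two values count as about the same. With the other, going from the gas phase to the SMD (solvation model based on density) continuum model of toluene at B3LYP-D3(BJ)/def2-SVP, in electronic energy, raises the barrier, counted from the separated molecules, by 1.2 kcal/mol.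

One question remains: where does the step lead?

The step has a reaction energy that comes to -19.1 kcal/mol in electronic energy between the minima at the two ends of the path at B3LYP-D3(BJ)/def2-SVP in the gas phase.

The step has a reaction energy that comes to -22.4 kcal/mol in electronic energy between the minima at the two ends of the path at ωB97M-V/def2-TZVP//B3LYP-D3(BJ)/def2-SVP in the gas phase.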